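What does this molecule with two cyano groups on its three-membered ring do, and how high is the barrier?

Let us begin with the groups on the ring atoms, as drawn in the reaction `N#C[C:8]1(C#N)[CH2:9][N:3]1c1ccc(-c2ccccn2)cc1>>N#C[C-:8](C#N)[N+:3](c1ccc(-c2ccccn2)cc1)=[CH2:9]`. On the left stands a three-membered ring of N3, C8 and C9. C8 carries both cyano groups, so it has no hydrogen, and its four neighbours are N3, C9 and the two cyano carbons. C9 is a methylene carbon, with two hydrogens beside its two ring neighbours. N3 carries the aryl group: a benzene ring with a pyridine ring at the para position, joined through the carbon next to the pyridine nitrogen.

Now go through the two sides of the arrow, atom by atom. On the right these three atoms form an open chain with N3 in the middle, and C8 and C9 share no bond. So C8-C9 breaks in this step, and the drawing leaves its electron pair on C8, which shows a formal minus charge. N3-C9 rises to a double bond, fed by the lone pair of N3, which shows a formal plus charge. N3 keeps its three neighbours on both sides, while C8 and C9 each go from four neighbours to three. No atom enters or leaves, so the right side is an isomer of the left, and the two formal charges cancel. One molecule goes in and one comes out. What remains open is the energy of the saddle point between the closed form and the open form.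

Energies are electronic, at B3LYP-D3(BJ)/def2-SVP; the barrier is counted from the minimum at the reactant end of the path; each number in a solvent rests on single points at the gas-phase geometries and is set against the gas phase; 0.5 kcal/mol or less counts as about the same. The calculation finds a barrier of 24.1 kcal/mol in the gas phase for this ring opening. The two cyano groups stay on C8 on both sides of the arrow. Acetonitrile lowers the barrier by 1.8 kcal/mol in the conductor-like model and lowers it by 1.6 kcal/mol in SMD. Toluene lowers the barrier by 0.8 kcal/mol in the conductor-like model and lowers it by 1.1 kcal/mol in SMD. In the conductor-like model the barrier comes out 1.0 kcal/mol lower in acetonitrile than in toluene. The aryl group stays on N3 on both sides of the arrow. Charges are IAO charges. The labelled atoms are C8, which carries the cyano groups, C9, the methylene carbon, and N3, the ring nitrogen with the aryl group: at them C8-C9 breaks and N3-C9 rises to a double bond. Signs aside, the labelled atoms bear 0.14 e less charge at the transition state than at the reactant end of the path. Of every 100 steps computed alike whose labelled atoms bear over 0.10 e less charge, signs aside, at the transition state, acetonitrile in the conductor-like model lowers the barrier in 30, leaves it about the same in 35 and raises it in 35: this step is one of the 30 with the lower barrier; in SMD acetonitrile lowers this step's barrier. This step's gas-phase barrier is better taken from ωB97M-V/def2-TZVP, which on the same geometries gives 32.3 kcal/mol.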